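`C=C[N:4]=[N+:7]=[N-:3].C/[CH:9]=[CH:6]/C`

What does a methylsulfonyl group in place of a methyl group on C6 do to the barrier of this ring closure and to its transition state?

The methyl member runs as `C=C[N:4]=[N+:7]=[N-:3].C/[CH:9]=[CH:6]/C>>C=C[N:4]1[N:7]=[N:3][C@@H:6](C)[C@@H:9]1C`, and the methylsulfonyl member as `C=C[N:4]=[N+:7]=[N-:3].CS(=O)(=O)/[CH:6]=[CH:9]/C>>C=C[N:4]1[N:7]=[N:3][C@@H:6](S(C)(=O)=O)[C@@H:9]1C`. In both, N4, the azide nitrogen that carries the vinyl group, and N3, the terminal nitrogen, add across the alkene: N4-C9 forms, N3-C6 forms, and the C9-C6 and N4-N7 double bonds drop to single bonds. The product holds a ring of five atoms: N4, N7, N3, C6 and C9. C9 carries a methyl group in both members. C6 carries the group that is varied, so the change sits directly on an atom that gains a bond, and its neighbour C9, the other alkene carbon, gains one too. Three questions are open. How high is each barrier? Does the bond at C6 come along differently from the bond at C9? Where does the charge sit on the reacting atoms?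

The level is ωB97M-V/def2-TZVP//B3LYP-D3(BJ)/def2-SVP in the gas phase, the energies are given in electronic energy and a barrier is counted from the separated molecules, unless something else is named. For the step as a whole, from the methyl member to the methylsulfonyl member the barrier in electronic energy above the separated molecules at ωB97M-V/def2-TZVP//B3LYP-D3(BJ)/def2-SVP in the gas phase goes down by 2.2 kcal/mol, from 20.9 kcal/mol to 18.7 kcal/mol.

Now each member's transition state. Charges are IAO charges and bond orders are Wiberg bond orders in the IAO basis, at B3LYP-D3(BJ)/def2-SVP. On the position along the path, the transition state is early in both members. The varied group stands on C6. The bond to ask about is N3-C6, and then N4-C9. How far has each come in the two members? The two members are about the same in the share of its change in bond order that N4-C9 has made, the share of its change in bond order that N3-C6 has made and the charge on N3, all at the transition state. Inside the methylsulfonyl member, N4-C9 and N3-C6 are about equally far along at the transition state of the methylsulfonyl member.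

Now the carbon that carries the group. The charge on C6 at the transition state of the methylsulfonyl member, -0.40 e, is more negative than that at the transition state of the methyl member, -0.13 e. At the other end of the alkene, the calculation shows C9 with a charge of -0.07 e at the transition state of the methyl member, beside C9 with a charge of -0.05 e at the transition state of the methylsulfonyl member. On the azide side, the atom that bonds to C9 is N4, and the charge on N4 at the transition state of the methyl member, -0.19 e, is more negative than that at the transition state of the methylsulfonyl member, -0.16 e.

Where does the step end? The reaction energy in electronic energy between the separate, relaxed molecules of the two sides at ωB97M-V/def2-TZVP//B3LYP-D3(BJ)/def2-SVP in the gas phase for the methyl member, -34.2 kcal/mol, and that for the methylsulfonyl member, -33.2 kcal/mol, are about the same.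

What does the method used for the geometries give for the same pair of barriers? In the calculation, the barrier in electronic energy above the separated molecules at B3LYP-D3(BJ)/def2-SVP in the gas phase for the methylsulfonyl member, 11.6 kcal/mol, is lower than that for the methyl member, 14.1 kcal/mol.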